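`C[CH:3](O)[O:5][C:4](=O)O`

C4-H3 has to form, and C3-H3 and C4-O5 have to break, all in `C[CH:3](O)[O:5][C:4](=O)O>>C[C:3](O)=[O:5].O=[CH:4]O`. This step is classed by the bonds that change in it: a carbon-hydrogen bond forms, a carbon-hydrogen bond breaks, a carbon-oxygen bond breaks and a carbon-oxygen single bond becomes a double bond; the other members are steps that start from one molecule, taken from two public data sets and computed anew, that share this pattern. Membership goes by the changing bonds and by which of them share an atom, not by what else the molecule bears; the largest member has 9 non-hydrogen atoms. The starting molecule is a monoester of carbonic acid, neutral and open-chain as drawn. C3 is a carbon with four different neighbours: a methyl group, a hydroxyl group, the hydrogen H3 and the oxygen O5. O5 is the bridging oxygen, singly bonded to both C3 and C4 and bearing no hydrogen. C4 is the carbonyl carbon, with a double bond to its own oxygen, a hydroxyl group and O5, and it bears no hydrogen in the reactant. The hydrogen that changes partners is H3, the only hydrogen on C3, and its new partner is C4, the carbon on the other side of O5. C3-H3 breaks, C4-H3 forms and C4-O5 breaks, all in the same step. At the saddle point the reacting atoms C3, H3, C4 and O5 form a ring of four atoms. One molecule gives two: acetic acid, where C3-O5 rises to a double bond, and formic acid, where C4 now bears the former H3. The two barriers are taken from the minimum at the reactant end of the path; one level serves throughout, B3LYP-D3(BJ)/def2-SVP in the gas phase, for geometries and harmonic frequencies too; in this class one molecule passes through the saddle point. The zero-point energy is the vibrational energy left at absolute zero; the saddle point's share less the starting point's is added to the electronic barrier. With zero-point energy the barrier of this step reads 68.9 kcal/mol, in electronic energy 73.2 kcal/mol: they differ by the correction, -4.3 kcal/mol. 63 steps of the class are counted: their median correction is -4.3 kcal/mol, and four of five run from -5.5 kcal/mol to -3.4 kcal/mol; this step's correction lies inside that range. An estimate for a further step of the class: its electronic barrier with 4.3 kcal/mol taken off, give or take 1.2 kcal/mol; at least four counted steps in five bear that out. 73.2 kcal/mol less 4.3 kcal/mol leaves 68.9 kcal/mol; computed: 68.9 kcal/mol; the gap, 0.0 kcal/mol, lies inside the margin.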